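`COC(=O)[N-:3][N+:1](C)=[CH2:8].Clc1cccc([C:2]#[CH:9])c1`

Two bonds have to be made, C8-C2 and N3-C9, and none has to be broken outright, in the reaction `COC(=O)[N-:3][N+:1](C)=[CH2:8].Clc1cccc([C:2]#[CH:9])c1>>COC(=O)[N:3]1[N:1](C)[CH2:8][C:2](c2cccc(Cl)c2)=[CH:9]1`. As drawn, from left to right, this step is a 1,3-dipolar cycloaddition of an azomethine imine to an alkyne. The azomethine imine is an open chain of three heavy atoms, N3, N1 and C8. N1 carries the formal positive charge, a methyl group and a double bond to C8, which is a methylene end with two hydrogens. N3 carries the formal negative charge and, beyond N1, one substituent, an ester group of the methyl kind, bound through its carbonyl carbon. The alkyne is terminal: C9 bears one hydrogen, and C2 bears a phenyl ring with a chlorine atom meta to the point of attachment. The ends of the three-atom chain pair with the alkyne carbons in one way as drawn: the methylene carbon C8 bonds to the aryl-bearing C2, and N3 bonds to the hydrogen-bearing C9. The double bond C8-N1 drops to a single bond, and the triple bond C2-C9 drops to a double bond. The formal charges on N1 and N3 are gone in the product, where both nitrogens are neutral. That product holds a five-membered ring of N3, N1, C8, C2 and C9. The level is B3LYP-D3(BJ)/def2-SVP throughout, and the kind of energy is electronic; the structures are the gas-phase ones throughout, and a solvent model is laid on them in single-point calculations; as its zero a barrier has the separated molecules. This step's barrier stands at 5.8 kcal/mol in a conductor-like polarizable continuum model of acetonitrile and at 4.8 kcal/mol in the SMD (solvation model based on density) continuum model of acetonitrile; the shift with the change of model is -1.0 kcal/mol. With 207 steps of this class counted, the shifts centre on a median of -0.7 kcal/mol, with eight of ten inside -1.3 kcal/mol to -0.3 kcal/mol; this step is one of the counted; it lies within that span. If a further step of this class is in question, take 0.7 kcal/mol off the value in the conductor-like model of acetonitrile, and the result estimates that step's barrier in the SMD model of acetonitrile; that estimate has a margin of 0.6 kcal/mol (so far does the span reach from its median); such a margin leaves each model's own error aside; with 0.6 kcal/mol of margin on 0.7 kcal/mol, eight cases of ten share the sign of the shift, while its size runs from -1.3 kcal/mol to -0.3 kcal/mol. Carried out on this step, the rule gives 5.8 kcal/mol less 0.7 kcal/mol, that is 5.1 kcal/mol, while the SMD model of acetonitrile gives 4.8 kcal/mol; the two lie 0.3 kcal/mol apart, inside the margin; the barrier in the conductor-like model of acetonitrile, left as it is, lies 1.0 kcal/mol from the value computed in the SMD model of acetonitrile.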